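Before any number, what do the drawings show? In `CC[C:9]#[N+:2][O-:6]` the carbon C9 carries an ethyl group and is triply bonded to N2, which bears a formal positive charge; O6, at the end, bears the negative one. In `C/[CH:1]=[CH:8]/C=O` the double bond C1-C8 has a methyl group on C1 and a formyl group on C8. The product `CC[C:9]1=[N:2][O:6][C@H:8](C=O)[C@H:1]1C` is a ring of five atoms as drawn.

Which bonds must change to get there? C9-C1 forms and O6-C8 forms. C9-N2 drops to a double bond, and C1-C8 drops to a single bond. At the saddle point the reacting atoms form a ring of five atoms, and the formyl group is s-cis to the reacting double bond C1-C8. The geometries were optimised at B3LYP-D3(BJ)/def2-SVP in the gas phase; every other level is a single point on them.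

How high is the barrier, and how much does the answer depend on the level that is asked? A convention has to be fixed before that can be said: barriers are counted from the separated molecules; unless something else is named they are given in electronic energy, in the gas phase, at B3LYP-D3(BJ)/def2-SVP. At the geometry's own level the step has a barrier in electronic energy above the separated molecules at B3LYP-D3(BJ)/def2-SVP in the gas phase that comes to 7.4 kcal/mol. What do the other levels say of the same structures? The calculation returns a barrier in electronic energy above the separated molecules at B3LYP/6-31G(d)//B3LYP-D3(BJ)/def2-SVP in the gas phase that comes to 14.6 kcal/mol. Next comes a barrier in electronic energy above the separated molecules at M06-2X/6-31G(d)//B3LYP-D3(BJ)/def2-SVP in the gas phase that comes to 11.5 kcal/mol. Then there is a barrier in electronic energy above the separated molecules at M06-2X/def2-TZVP//B3LYP-D3(BJ)/def2-SVP in the gas phase that comes to 16.0 kcal/mol. The remaining level yields a barrier in electronic energy above the separated molecules at ωB97X-D/6-311+G(d,p)//B3LYP-D3(BJ)/def2-SVP in the gas phase that comes to 13.4 kcal/mol.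

And what is released once the ring is closed? The geometry's own level finds a reaction energy in electronic energy between the separate, relaxed molecules of the two sides at B3LYP-D3(BJ)/def2-SVP in the gas phase that comes to -36.8 kcal/mol. In the same order of levels, the computed values are a reaction energy in electronic energy between the separate, relaxed molecules of the two sides at B3LYP/6-31G(d)//B3LYP-D3(BJ)/def2-SVP in the gas phase that comes to -32.9 kcal/mol, and a reaction energy in electronic energy between the separate, relaxed molecules of the two sides at M06-2X/6-31G(d)//B3LYP-D3(BJ)/def2-SVP in the gas phase that comes to -47.2 kcal/mol. The list continues with a reaction energy in electronic energy between the separate, relaxed molecules of the two sides at M06-2X/def2-TZVP//B3LYP-D3(BJ)/def2-SVP in the gas phase that comes to -40.0 kcal/mol, and ends with a reaction energy in electronic energy between the separate, relaxed molecules of the two sides at ωB97X-D/6-311+G(d,p)//B3LYP-D3(BJ)/def2-SVP in the gas phase that comes to -40.7 kcal/mol.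

By how much, then, does each barrier differ from that of the geometry's own level? Set against B3LYP-D3(BJ)/def2-SVP, B3LYP/6-31G(d)//B3LYP-D3(BJ)/def2-SVP raises the barrier, counted from the separated molecules, by 7.2 kcal/mol, both in electronic energy in the gas phase. Set against B3LYP-D3(BJ)/def2-SVP, M06-2X/6-31G(d)//B3LYP-D3(BJ)/def2-SVP raises the barrier, counted from the separated molecules, by 4.1 kcal/mol, both in electronic energy in the gas phase. Set against B3LYP-D3(BJ)/def2-SVP, M06-2X/def2-TZVP//B3LYP-D3(BJ)/def2-SVP raises the barrier, counted from the separated molecules, by 8.6 kcal/mol, both in electronic energy in the gas phase. Set against B3LYP-D3(BJ)/def2-SVP, ωB97X-D/6-311+G(d,p)//B3LYP-D3(BJ)/def2-SVP raises the barrier, counted from the separated molecules, by 6.0 kcal/mol, both in electronic energy in the gas phase.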